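Question: what correction does the barrier of the step `NC(N)=C(N)[C:8](N)=[O:1].[H][H]>>NC(N)=C(N)[CH:8](N)[OH:1]` carry, and what margin goes with it on a further step of the same class?

The reacting carbon C8 is the carbonyl carbon of a primary amide: it carries O1 through a double bond, an amino group, and one carbon of a carbon-carbon double bond. That neighbouring alkene carbon bears an amino group of its own, and the alkene carbon beyond it bears two amino groups. O1 has C8 as its sole neighbour in `NC(=O)C(N)=C(N)N`. The other reactant, `[H][H]`, is molecular hydrogen, made up of Ha and Hb and nothing else. The steps classed with this one are steps that start from two molecules, taken from a public data set and computed anew; they share one pattern of bonds with it: a carbon-hydrogen bond forms, a hydrogen-oxygen bond forms, a hydrogen-hydrogen bond breaks and a carbon-oxygen double bond becomes a single bond. Of a structure only the changing bonds, and which of them have an atom in common, decide on membership; 9 non-hydrogen atoms is the largest member's size.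

In this step the hydrogen molecule is split across the carbonyl group of the amide. Ha-Hb breaks. C8-Hb forms at the carbon end of the carbonyl group, and O1-Ha forms at its oxygen end. C8-O1 drops to a single bond. At the saddle point the reacting atoms C8, O1, Ha and Hb form a ring of four atoms. In the product, `NC(N)=C(N)[CH:8](N)[OH:1]`, C8 is a saturated hemiaminal carbon with four neighbours: Hb, the hydroxyl oxygen O1, the amino group and the alkene carbon. O1 now bears Ha.

In this class two molecules meet at the saddle point; its barriers here are measured from the separated molecules, at B3LYP-D3(BJ)/def2-SVP, on that level's own geometries and harmonic frequencies, each gas ideal at 1 atm, 298.15 K. To reach a free energy of activation the electronic barrier is corrected for zero-point energy, for thermal enthalpy and, through minus the temperature times its change, for entropy. A correction of +9.0 kcal/mol leads from this step's barrier of 62.2 kcal/mol in electronic energy to 71.2 kcal/mol in free energy. Taken alone the entropy term amounts to +8.6 kcal/mol; joining two freely moving molecules into one unit at the saddle point trades translation and rotation for vibration. Counted over 44 of the class's steps, the correction has a median of +8.9 kcal/mol; the middle four fifths reach from +8.0 kcal/mol to +10.2 kcal/mol; the step told here lies inside that range. The rule to carry over: electronic barrier plus 8.9 kcal/mol gives the barrier in free energy, within 1.3 kcal/mol for at least four in five counted steps. Applied here the rule yields 71.1 kcal/mol, the calculation 71.2 kcal/mol; that leaves 0.1 kcal/mol, which is inside the margin.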